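How high is the barrier in `s1n[c:7]([O-:4])c(C#N)c1Nc1cc(F)ccc1.c1c(ccc(c1)F)[CH2:6][Br:8]>>c1(Nc2cc(ccc2)F)sn[c:7]([O:4][CH2:6]c2ccc(F)cc2)c1C#N.[Br-:8]`, and how long are the two changing bonds at the saddle point?

The forecaster pictured O4 attacking C6 in one step, with the bromide leaving from the opposite side. The step is an SN2 attack on an alkyl halide by an aryloxide.

Let us read the drawing with care before we go on. In the substrate, O4 carries the formal negative charge and is bonded to C7. C7 is also bonded to the ring nitrogen and to the ring carbon that bears the cyano group. In the fluorobenzyl bromide, C6 is a methylene carbon bonded to Br8 and to the fluorinated ring. Two bonds change as drawn: O4-C6 forms and C6-Br8 breaks. Br8 appears among the products as bromide.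

Now back to the reasoning of somebody who has only these drawings. The forecaster judged O4 a poor nucleophile for an anion. It reasoned that the charge would be spread over the ring nitrogen and the carbon bearing the cyano group, but it was mistaken about that carbon, since ordinary resonance shares the charge only between O4 and the ring nitrogen. The cyano group was thought to pull density further from O4. The aryl amino group should give a little back, but the forecaster thought the anion would remain well stabilized. That should raise the barrier. The forecaster argued that the benzylic position would lower the barrier because the neighbouring ring would support the transition state. Bromide should also be a good leaving group, and the para fluorine should have only a small effect. The forecaster judged these effects against each other to reach one figure for the barrier. It reasoned that the transition state would be roughly central and fairly loose. From that picture it guessed one length for each changing bond.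

Now let us turn to the calculation, one item at a time.

The energies and geometries were taken from OrbMol v2 (a neural network potential). Gas-phase electronic energy is meant, counted from the partners' complex, save where noted.

The reactants here face a barrier of 17.0 kcal/mol. The blind forecast of 13.0 kcal/mol for the barrier lay 4.0 kcal/mol too low. The path began from a single initial conformer.

Next come the two bonds, and with them a word on the scale we shall use. Charges and Wiberg bond orders are those of GFN2-xTB.

Take O4-C6. The transition state has a bond order of 0.36 for O4-C6 at the saddle point, and its neighbour shows a bond order of 1.31 for C7-O4. In the product the calculation shows O4-C6 measuring 1.45 Å in the path's last minimum. The saddle point itself shows an O4-C6 distance of 1.96 Å at the saddle. The forecast of 2.03 Å for O4-C6 proved 0.07 Å too long.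

Now C6-Br8. The reactant has C6-Br8 of length 1.98 Å at the path's start. The saddle point has a bond order of 0.40 for C6-Br8 at the saddle and a C6-Br8 distance of 2.59 Å in the transition state. The guess of 2.38 Å for C6-Br8 was 0.21 Å too short. The potential stands in for ωB97M-V with def2-TZVPD.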